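Which bonds have to be made and broken in `CC(C)/[N:8]=[C:6](\C)[N-:3][N+:7]#[C:5]c1ccccc1F>>CC(C)[n:8]1[c:6](C)[n:3][n:7][c:5]1-c1ccccc1F`, and what barrier does the closure have?

As drawn, from left to right, this step is a ring closure of an N-imidoyl nitrile imine to a 4H-1,2,4-triazole.

One bond has to be made, C5-N8, and no bond has to break. Look at the open chain of the reactant. N8 carries an isopropyl group and is double-bonded to C6. C6 bears a methyl group and has a single bond to N3. N3 carries the formal negative charge and has a single bond to N7. N7 carries the formal positive charge and is triple-bonded to C5. C5 bears a phenyl ring with a fluorine on the ring carbon next to the point of attachment. N8 and C5 are the two ends of this five-atom chain, and they are the atoms that have to join.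

In the product, the new bond C5-N8 closes a five-membered ring of N8, C6, N3, N7 and C5. With that ring drawn in alternating bonds, C6-N8 drops to a single bond, N3-C6 rises to a double bond, and C5-N7 gives up its triple bond to become a double bond. The formal charges on N3 and N7 are gone. N8 now has three neighbours: C5, C6 and its isopropyl carbon. C5 now has N7, N8 and the carbon of the fluorinated phenyl ring.

Barriers from the reactant at its lowest located minimum, in electronic energy, in the gas phase, on geometries optimised at B3LYP-D3(BJ)/def2-SVP.

At B3LYP/def2-SVP this step's barrier is 7.0 kcal/mol, at B3LYP-D3(BJ)/def2-SVP 4.6 kcal/mol: a move by -2.4 kcal/mol.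

In its class 65 steps are computed alike, median move -1.5 kcal/mol; eight of ten moves range from -1.7 kcal/mol to -1.1 kcal/mol: this step lies under the lower end of that span.

The class's median added to the barrier at B3LYP/def2-SVP estimates the barrier at B3LYP-D3(BJ)/def2-SVP for a next step computed alike, 0.4 kcal/mol being the allowance: in eight of ten cases or more a counted step stayed within the allowance.

This step's own barriers, 7.0 kcal/mol at B3LYP/def2-SVP and 4.6 kcal/mol at B3LYP-D3(BJ)/def2-SVP, differ by 2.4 kcal/mol; the sum with the median, 5.5 kcal/mol, is 0.9 kcal/mol off, outside the allowance.

The 65 steps counted do not include this step.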